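`COC(=O)OC[C:2](COC(=O)OC)=[O+:9][O-:7]`

I begin with the drawing. C2 carries two identical arms. Each arm is a methylene group joined through oxygen to a methyl carbonate group. C2 is also double-bonded to O9. O9 bears the positive formal charge, and O7, attached to O9, bears the negative one. Neither methylene group carries a charge. I write the whole step out now: `COC(=O)OC[C:2](COC(=O)OC)=[O+:9][O-:7]>>COC(=O)OC[C:2]1(COC(=O)OC)[O:9][O:7]1`.

I read the change off both sides. C2 and O7 are the two ends of a three-atom chain. C2-O7 forms. C2-O9 drops to a single bond. The product has a three-membered ring of C2, O9 and O7, and its drawing has no formal charges. Both arms stay as they were drawn. The step drawn here, read from left to right, is a closure of a carbonyl oxide to a dioxirane.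

Now I need numbers. The saddle point and the minima on both sides were optimised at B3LYP-D3(BJ)/def2-SVP. Every other level here is a single point on those structures. How high is the barrier at the level of the geometry? What does each other level give? How far does each result differ from the first? What follows is electronic energy at B3LYP-D3(BJ)/def2-SVP in the gas phase wherever nothing else is named, with each barrier counted from the reactant at its lowest located minimum.

I start at the level of the geometry, where the calculation finds a 26.1 kcal/mol barrier in electronic energy above the reactant at its lowest located minimum at B3LYP-D3(BJ)/def2-SVP in the gas phase. I take the other levels one functional at a time. The first single point gives a 26.8 kcal/mol barrier in electronic energy above the reactant at its lowest located minimum at PBE0-D3(BJ)/def2-SVP//B3LYP-D3(BJ)/def2-SVP in the gas phase. Its companion with the other basis set gives a 25.0 kcal/mol barrier in electronic energy above the reactant at its lowest located minimum at PBE0-D3(BJ)/def2-TZVP//B3LYP-D3(BJ)/def2-SVP in the gas phase. The next functional starts with a 26.8 kcal/mol barrier in electronic energy above the reactant at its lowest located minimum at ωB97X-D/def2-SVP//B3LYP-D3(BJ)/def2-SVP in the gas phase. Its remaining basis set brings a 25.7 kcal/mol barrier in electronic energy above the reactant at its lowest located minimum at ωB97X-D/6-311+G(d,p)//B3LYP-D3(BJ)/def2-SVP in the gas phase.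

Now I turn to the two ends of the step, the ring against the open chain. The level of the geometry yields a reaction energy in electronic energy between the separate, relaxed molecules of the two sides at B3LYP-D3(BJ)/def2-SVP in the gas phase that comes to -18.3 kcal/mol. In the same sequence, I write down a reaction energy in electronic energy between the separate, relaxed molecules of the two sides at PBE0-D3(BJ)/def2-SVP//B3LYP-D3(BJ)/def2-SVP in the gas phase that comes to -21.7 kcal/mol. Next stands a reaction energy in electronic energy between the separate, relaxed molecules of the two sides at PBE0-D3(BJ)/def2-TZVP//B3LYP-D3(BJ)/def2-SVP in the gas phase that comes to -21.8 kcal/mol. Then I have a reaction energy in electronic energy between the separate, relaxed molecules of the two sides at ωB97X-D/def2-SVP//B3LYP-D3(BJ)/def2-SVP in the gas phase that comes to -22.9 kcal/mol. The list closes with a reaction energy in electronic energy between the separate, relaxed molecules of the two sides at ωB97X-D/6-311+G(d,p)//B3LYP-D3(BJ)/def2-SVP in the gas phase that comes to -21.7 kcal/mol.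

That leaves the third question, so I go back to the barrier and set each level beside the level of the geometry, in the same sequence. To begin, in electronic energy in the gas phase, the change from B3LYP-D3(BJ)/def2-SVP to PBE0-D3(BJ)/def2-SVP//B3LYP-D3(BJ)/def2-SVP moves the barrier, counted from the reactant at its lowest located minimum, by 0.7 kcal/mol, which counts as about the same. For the next level, in electronic energy in the gas phase, the change from B3LYP-D3(BJ)/def2-SVP to PBE0-D3(BJ)/def2-TZVP//B3LYP-D3(BJ)/def2-SVP lowers the barrier, counted from the reactant at its lowest located minimum, by 1.1 kcal/mol. Then, in electronic energy in the gas phase, the change from B3LYP-D3(BJ)/def2-SVP to ωB97X-D/def2-SVP//B3LYP-D3(BJ)/def2-SVP moves the barrier, counted from the reactant at its lowest located minimum, by 0.7 kcal/mol, which counts as about the same. Finally, in electronic energy in the gas phase, the change from B3LYP-D3(BJ)/def2-SVP to ωB97X-D/6-311+G(d,p)//B3LYP-D3(BJ)/def2-SVP moves the barrier, counted from the reactant at its lowest located minimum, by 0.4 kcal/mol, which counts as about the same.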